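Both reactions start from the diene `C[C:9]1=[CH:1][CH:3]=[CH:6]C1`, whose methyl group sits on C9, one of the two diene ends. The other end, C6, carries only hydrogen, and a ring methylene links C6 back to C9. The partner is an aldehyde, `O=CC(F)F` in the difluoromethyl member and `CC(=O)OCC=O` in the acetoxymethyl member. For the difluoromethyl member, the labelled reaction is `C[C:9]1=[CH:1][CH:3]=[CH:6]C1.FC(F)[CH:4]=[O:7]>>C[C@:9]12C[C@H:6]([CH:3]=[CH:1]1)[O:7][C@H:4]2C(F)F`. Two bonds form, C9-C4 and C6-O7, and the drawn product is the bicyclic ether `C[C@@:9]12[CH:1]=[CH:3][C@@H:6](C1)[O:7][C@H:4]2C(F)F`. In that product the ring methylene forms a one-carbon bridge between C9 and C6. C4-O7 drops to a single bond, C9-C1 drops to a single bond, C3-C6 drops to a single bond, and C1-C3 rises to a double bond. The reacting atoms form a ring of six atoms, and the path is exo in both members.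

The one change sits on C4, an atom that gains a bond, and C4 is also bonded to C9 in the product. In one aldehyde, two fluorine atoms stand on the carbon attached to C4. In the other, that carbon is a methylene carrying the ester oxygen.

The forecaster reasoned that a carbonyl should need a low empty orbital to react with a diene. The forecaster argued that two fluorine atoms on the neighbouring carbon should pull electron density out of the carbonyl and make C4 more electrophilic towards C9. It expected the acetoxymethyl group to withdraw through an ester oxygen that it mistakenly placed one bond further out, and so expected that effect to be diluted; in fact that oxygen stands on the neighbouring carbon, just as the fluorine atoms do. The forecaster concluded that the difluoromethyl aldehyde would have the lower barrier. It also guessed a figure for the gap between the two barriers.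

Unless the sentence names something else, read every energy as electronic energy at ωB97M-V/def2-TZVP on geometries from B3LYP-D3(BJ)/def2-SVP in the gas phase and every barrier as measured from the separated molecules. The blind forecast that the difluoromethyl member would have the lower barrier holds: the barrier in electronic energy above the separated molecules at ωB97M-V/def2-TZVP//B3LYP-D3(BJ)/def2-SVP in the gas phase for the difluoromethyl member, 16.2 kcal/mol, is lower than that for the acetoxymethyl member, 22.0 kcal/mol. As for the size of the gap, the blind forecast of 3.0 kcal/mol for the gap by which the difluoromethyl member would lie below the other, both barriers taken in electronic energy above the separated molecules at ωB97M-V/def2-TZVP//B3LYP-D3(BJ)/def2-SVP in the gas phase, came out 2.8 kcal/mol too small. With the group on C4 as the one change in structure, the barrier in electronic energy above the separated molecules at ωB97M-V/def2-TZVP//B3LYP-D3(BJ)/def2-SVP in the gas phase of the acetoxymethyl member lies 5.8 kcal/mol above that of the difluoromethyl member.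

The transition states come next, and by bond order is meant the Wiberg bond order in the IAO basis, by charge the IAO charge, at B3LYP-D3(BJ)/def2-SVP. The inquiry begins at C4, the atom that carries the changed group. In the calculation, the charge on C4 at the transition state of the difluoromethyl member, 0.10 e, is more negative than that at the transition state of the acetoxymethyl member, 0.13 e. The remaining reacting atoms and the two forming bonds come next: the two members are about the same in the mean share of their change in bond order that the two forming bonds have made, the charge on C9, the charge on C6 and the charge on O7, all at the transition state.

How evenly do the two forming bonds change in each member? The difluoromethyl member shows a synchronicity of 0.83 at the transition state of the difluoromethyl member, and the acetoxymethyl member shows a synchronicity of 0.88 at the transition state of the acetoxymethyl member. As for the place of the saddle point on the path, the transition state is central in both members.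

Where does each step end? For the two ethers and their separated starting molecules, the reaction energy in electronic energy between the separate, relaxed molecules of the two sides at ωB97M-V/def2-TZVP//B3LYP-D3(BJ)/def2-SVP in the gas phase for the difluoromethyl member, -18.1 kcal/mol, is lower than that for the acetoxymethyl member, -12.6 kcal/mol. A second pair of barriers closes the comparison, where the barrier in electronic energy above the separated molecules at B3LYP-D3(BJ)/def2-SVP in the gas phase for the difluoromethyl member, 10.3 kcal/mol, is lower than that for the acetoxymethyl member, 18.5 kcal/mol.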